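`Clc1ccc([N:2]=[N+:8]=[N-:7])cc1.CO[C:3](C)=[CH2:5]`

On the azide side a para-chlorophenyl ring sits on N2, and the chain runs on through N8, with its formal plus charge, to N7, with its formal minus charge. On the alkene side C3 carries a methoxy group and a methyl group, and C5 is a methylene end. The reaction as drawn is `Clc1ccc([N:2]=[N+:8]=[N-:7])cc1.CO[C:3](C)=[CH2:5]>>CO[C@:3]1(C)[N:2](c2ccc(Cl)cc2)[N:8]=[N:7][CH2:5]1`. The step drawn here, read from left to right, is a 1,3-dipolar cycloaddition of an azide to an alkene. Reading the product against the starting materials, N2-C3 forms and N7-C5 forms, and that closes a ring of five atoms: N2, N8, N7, C5 and C3. The carbon-carbon double bond C3-C5 drops to a single bond, and N2-N8 drops to a single bond as well. The aryl ring ends up on a ring nitrogen, and the methoxy and methyl groups share the ring carbon next to it.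

Anyone who wants one number for this step has two questions to settle. How high is the saddle point in each kind of energy? And from which starting point is it counted? To keep the bookkeeping straight, energies are given in electronic energy at ωB97M-V/def2-TZVP//B3LYP-D3(BJ)/def2-SVP in the gas phase and a barrier is counted from the separated molecules, unless something else is named. Counted that way, the calculation puts the step at a barrier of 19.5 kcal/mol above the separated molecules, in electronic energy at ωB97M-V/def2-TZVP//B3LYP-D3(BJ)/def2-SVP in the gas phase. Putting in the zero-point energy, the step shows a barrier of 20.2 kcal/mol above the separated molecules, in electronic energy with zero-point energy at ωB97M-V/def2-TZVP//B3LYP-D3(BJ)/def2-SVP in the gas phase. Enthalpy is the next kind of energy, and for it the step shows a barrier of 19.9 kcal/mol above the separated molecules, in enthalpy at ωB97M-V/def2-TZVP//B3LYP-D3(BJ)/def2-SVP in the gas phase.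

The kind of energy that comes now is the one that enters the rate constant of a step: the gap between the starting point and the saddle point at a given temperature and pressure. Here the calculation arrives at a barrier of 32.7 kcal/mol above the separated molecules, in free energy (harmonic, 1 atm) at ωB97M-V/def2-TZVP//B3LYP-D3(BJ)/def2-SVP in the gas phase. A different handling of the low modes gives a barrier of 33.7 kcal/mol above the separated molecules, in free energy (low modes after Grimme, 1 atm) at ωB97M-V/def2-TZVP//B3LYP-D3(BJ)/def2-SVP in the gas phase. Then comes the standard state. With the harmonic treatment, the change of standard state gives a barrier of 30.8 kcal/mol above the separated molecules, in free energy (harmonic, 1 M) at ωB97M-V/def2-TZVP//B3LYP-D3(BJ)/def2-SVP in the gas phase. With the low modes after Grimme, it gives a barrier of 31.9 kcal/mol above the separated molecules, in free energy (low modes after Grimme, 1 M) at ωB97M-V/def2-TZVP//B3LYP-D3(BJ)/def2-SVP in the gas phase.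

All of these count from the separated molecules. The minimum at the reactant end of the path is another starting point: the complex that azide and alkene form. What does the same saddle point look like from there? In electronic energy the climb from the complex comes to a barrier of 25.6 kcal/mol above the complex of the two partners, in electronic energy at ωB97M-V/def2-TZVP//B3LYP-D3(BJ)/def2-SVP in the gas phase. In free energy the same start gives a barrier of 27.6 kcal/mol above the complex of the two partners, in free energy (harmonic, 1 atm) at ωB97M-V/def2-TZVP//B3LYP-D3(BJ)/def2-SVP in the gas phase. How far apart do the two zeros lie? Counted from the complex of the two partners the barrier in electronic energy at B3LYP-D3(BJ)/def2-SVP in the gas phase is 7.9 kcal/mol higher than counted from the separated molecules. The depth of the complex is no sharp number here: in a double-zeta basis close partners borrow each other's basis functions, and that lowers both the complex and the transition state by a few kcal/mol against the separated molecules.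

Where does the step lead? The step has a reaction energy of -24.2 kcal/mol between the minima at the two ends of the path, in electronic energy at ωB97M-V/def2-TZVP//B3LYP-D3(BJ)/def2-SVP in the gas phase. The calculation has a reaction energy of -19.2 kcal/mol between the minima at the two ends of the path, in electronic energy at B3LYP-D3(BJ)/def2-SVP in the gas phase.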